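`FC(F)(F)[C:5]([CH:8]=[C:2]=[O:9])=[O:7].[CH2:6]=[O:3]>>FC(F)(F)[C:5]1=[CH:8][C:2](=[O:9])[O:3][CH2:6][O:7]1`

`FC(F)(F)[C:5]([CH:8]=[C:2]=[O:9])=[O:7].C[CH:6]=[O:3]>>C[C@@H:6]1[O:7][C:5](C(F)(F)F)=[CH:8][C:2](=[O:9])[O:3]1`

The two reactions shown share their class: either one, taken from left to right as drawn, is a [4+2] cycloaddition of an alpha-oxoketene with a carbonyl compound to a 1,3-dioxin-4-one.

One change separates the two drawings: C6 carries a hydrogen in the hydrogen member and a methyl group in the methyl member. Left-hand side of each: two molecules. One is the same in both, a ketene chain with C2 double-bonded to O9 and to C8, and C8 joined to C5, which holds the carbonyl oxygen O7 and a trifluoromethyl group. The other is the carbonyl compound, C6 double-bonded to O3: formaldehyde in the hydrogen member, acetaldehyde in the methyl member. Right-hand side of each: one molecule with a six-membered ring. Its ring atoms, in order, are C5, C8, C2, O3, C6, O7. The bond changes are identical for both reactions. New bonds: O7-C6 and C2-O3, and these two close the ring. C5-C8 rises to a double bond; O7-C5, C8-C2 and C6-O3 each drop to a single bond. No pair of bonded atoms comes apart. The changed group sits directly on C6, an atom whose bonds change, on each side: on the carbonyl carbon at the left, on the ring carbon between O3 and O7 at the right.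

Reaction energies are ranked with their signs, the more negative being the lower, and not ranked at 1.0 kcal/mol or less apart; what is compared throughout is the electronic reaction energy at B3LYP-D3(BJ)/def2-SVP; the same structures, those optimised in the gas phase, are used in both media; both reaction energies are defined alike: the difference between the separate, relaxed molecules of the two sides, with the left-hand side subtracted.

Taken in the gas phase, the reaction energy is -35.2 kcal/mol in the hydrogen member's case and -33.4 kcal/mol in the methyl member's; the two differ by 1.8 kcal/mol, with the hydrogen member the lower.

The hydrogen member's reaction energy in a conductor-like polarizable continuum model of acetonitrile amounts to -34.0 kcal/mol, the methyl member's to -31.2 kcal/mol, so that the hydrogen member lies 2.8 kcal/mol lower.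

Run the methyl member's reaction forwards and the hydrogen member's backwards, on paper: the energy of that exchange is the methyl member's reaction energy less the hydrogen member's.

The hydrogen member's reaction energy shifts by +1.2 kcal/mol between the gas phase and the conductor-like model of acetonitrile; the methyl member's shifts by +2.2 kcal/mol; with its sign, the difference is +1.8 kcal/mol before and +2.8 kcal/mol after the change, 1.0 kcal/mol apart.

Within the class (824 counted pairs from 468 reactions), by size, reaction energies shift by 1.7 kcal/mol in the median and differences change by 0.5 kcal/mol; eight in ten differences change by no more than 1.1 kcal/mol; of 551 pairs with a lower member in the gas phase, that member is still the lower in the conductor-like model of acetonitrile in 502, the other one in 1, and the call is too close in 48; that count includes this pair.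

If the pair is a new one of this class, the difference in the gas phase is kept as the estimate in the conductor-like model of acetonitrile, with 1.1 kcal/mol either way covering eight cases out of ten; of the 551 ranked pairs the ranking survives in 502; single reaction energies are shifted at least twice as much, 1.7 kcal/mol against 0.5 kcal/mol in the median; what is measured is the change of medium, not the error of the continuum model.

This pair: a change of 1.0 kcal/mol in the difference, within the 1.1 kcal/mol that covers eight pairs in ten; in the gas phase as in the conductor-like model of acetonitrile, the lower reaction energy belongs to the hydrogen member.

How often such an estimate holds was counted on some computed cases of the class; for further cases it may hold less often.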